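Notes to self: start from the ring of atoms in which the bonds change, and read it off the drawing, `[H]/N=C(\C[CH:7]=[O:9])[CH:3]([OH:5])[CH3:1]>>[H]/N=C(\C[CH:7]([OH:9])[CH3:1])[CH:3]=[O:5]`. The class of this step gathers steps that start from one molecule, drawn from two public data sets and recomputed at one level, in each of which, as here, a carbon-carbon bond forms, a hydrogen-oxygen bond forms, a carbon-carbon bond breaks, a hydrogen-oxygen bond breaks, a carbon-oxygen single bond becomes a double bond and a carbon-oxygen double bond becomes a single bond. Of a structure only the changing bonds, and which of them have an atom in common, decide on membership; 10 non-hydrogen atoms is the largest member's size. The reactant, `[H]/N=C(\C[CH:7]=[O:9])[CH:3]([CH3:1])[OH:5]`, is an open chain built round one unlabelled imine carbon, which carries the imine nitrogen with its hydrogen and two arms. One arm is a methylene group ending in the aldehyde carbon C7, which is double-bonded to O9 and bears one hydrogen. The other arm is C3, which bears one hydrogen, the hydroxyl oxygen O5 with its hydrogen H5, and the methyl carbon C1. C3 stands directly on the imine carbon, and C7 stands one methylene group away from it. At the saddle point the reacting atoms form a ring of six: C1, C3, O5, H5, O9 and C7. C7-C1 forms and C1-C3 breaks. O9-H5 forms and O5-H5 breaks. C3-O5 rises to a double bond and C7-O9 drops to a single bond. The product, `[H]/N=C(/[CH:3]=[O:5])C[CH:7]([CH3:1])[OH:9]`, has a new aldehyde group at C3, directly on the imine carbon, with O5 and one hydrogen on C3. Its new secondary alcohol sits at C7, on the methylene arm, and C7 now bears O9 with the former H5, the methyl carbon C1 and one hydrogen. In this class one molecule passes through the saddle point; its barriers here are measured from the minimum at the reactant end of the path, at B3LYP-D3(BJ)/def2-SVP, on that level's own geometries and harmonic frequencies, the gas ideal at 1 atm, 298.15 K. A Gibbs free energy of activation adds to the electronic barrier the changes in zero-point energy, thermal enthalpy and, times minus the temperature, entropy. This step's barrier goes from 64.9 kcal/mol in electronic energy to 61.9 kcal/mol in free energy: by -3.0 kcal/mol. Among 162 steps of this class the correction runs from -4.0 kcal/mol to -1.5 kcal/mol in four cases of five, with -2.6 kcal/mol as its median; the step told here lies inside that range. Taking 2.6 kcal/mol off the electronic barrier of each of these steps gave the one in free energy to within 1.4 kcal/mol in at least four cases in five: the margin to keep. Checked on this step itself: 62.3 kcal/mol from the rule, 61.9 kcal/mol from the calculation, a distance of 0.4 kcal/mol, inside the margin.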